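Let us begin with what the forecaster had on the board: the two structures, the bonds that change, the level, the medium and the question being asked. It had no number of the calculation, neither an energy nor a length nor a charge. We stand in the same place for a moment, with this step in front of us: `Clc1ccc([C@@H:5]([CH:2]=[CH2:1])[S:3][C:7]#[N:9])cc1>>Clc1ccc(/[CH:5]=[CH:2]/[CH2:1][N:9]=[C:7]=[S:3])cc1`

The step drawn here, read from left to right, is a [3,3]-sigmatropic rearrangement of an allylic cyanate or thiocyanate to an isocyanate or isothiocyanate.

Let us read the drawing slowly. On the left, C5 carries the chlorophenyl group, the vinyl group made of C2 and C1, and the sulfur S3. S3 is joined to C7, and C7 ends in the nitrogen N9 through a triple bond. On the right, N9 sits on C1, and C7 stands between N9 and S3 with a double bond to each. So N9-C1 forms and S3-C5 breaks. C2-C1 drops to a single bond, C5-C2 rises to a double bond, and C7-S3 rises to a double bond. We can trace the path around with a finger: C5, C2, C1, across to N9, then C7, S3 and back to C5, a ring of six atoms at the transition state.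

What would somebody make of this with no computer at hand? The forecaster reasoned that the linear thiocyanate unit would keep both partial bonds long. It reasoned that the chlorophenyl group would spread out the positive charge building on C5 as S3-C5 lengthened. The forecaster expected this to ease the breaking of S3-C5. It pictured S3-C5 well stretched and N9-C1 only partly made. The forecaster thought the chlorine would temper the benzylic help only slightly. It assumed that this help should bring the barrier somewhat below that of a simple allylic thiocyanate. The transition state, the forecaster concluded, should be balanced between reactant-like and product-like character.

Now we turn to the calculation. Does anything sit between the two ends of the path? The path runs in one stage, and the saddle point carries a single imaginary frequency of 201i cm-1. What moves in that mode? N9-C1 makes up 78% of the stretching of the two forming and breaking bonds in the imaginary mode, and S3-C5 makes up 22% of the stretching of the two forming and breaking bonds in the imaginary mode.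

Let us take the breaking bond next. The optimised structures have an S3-C5 distance of 1.91 Å at the reactant end of the path and an S3-C5 distance of 2.69 Å at the transition state. The forecast of 2.60 Å for S3-C5 came out 0.09 Å too short, which counts as a hit.

Now we look across the ring to the new bond. The saddle point has an N9-C1 distance of 2.25 Å. The forecast of 2.25 Å for N9-C1 came out exactly right, which counts as a hit. The path closes with an N9-C1 distance of 1.43 Å at the product end of the path.

Next we ask about the height of the climb. The setting, unless another is named: electronic energy, ωB97M-V/def2-TZVP//B3LYP-D3(BJ)/def2-SVP, the gas phase, with a barrier measured from the minimum at the reactant end of the path. The calculation gives a barrier of 22.5 kcal/mol at ωB97M-V/def2-TZVP//B3LYP-D3(BJ)/def2-SVP in the gas phase, in electronic energy, above the minimum at the reactant end of the path. The blind forecast of 24.0 kcal/mol for the barrier in electronic energy above the minimum at the reactant end of the path at ωB97M-V/def2-TZVP//B3LYP-D3(BJ)/def2-SVP in the gas phase came out 1.5 kcal/mol too high, which counts as a hit. Across the whole step we have a reaction energy of -7.1 kcal/mol at ωB97M-V/def2-TZVP//B3LYP-D3(BJ)/def2-SVP in the gas phase, in electronic energy, between the minima at the two ends of the path.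

That leaves the electrons, and we need our terms on the board. By bond order is meant the Wiberg bond order in the IAO basis, by charge the IAO charge, at B3LYP-D3(BJ)/def2-SVP. The two bonds in play stand with an N9-C1 bond order of 0.24 at the transition state and an S3-C5 bond order of 0.27. Along the three carbons of the old vinyl end we read a C5-C2 bond order of 1.42 and a C2-C1 bond order of 1.51. The sulfur, carbon and nitrogen of the other arc carry a C7-S3 bond order of 1.50 and an N9-C7 bond order of 2.43.

Let us write the charges in pairs, each atom beside itself. For the sulfur we have S3 with a charge of 0.21 e at the reactant end of the path and S3 with a charge of -0.04 e at the transition state. For the nitrogen we have N9 with a charge of -0.23 e at the reactant end of the path and N9 with a charge of -0.31 e at the transition state. For the terminal carbon we have C1 with a charge of -0.26 e at the reactant end of the path and C1 with a charge of -0.15 e at the transition state.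

One question remains on the board: how far has each bond come at the saddle point? S3-C5 has made 70% of its change in bond order, and N9-C1 has made 24% of its change in bond order. S3-C5 is further along than N9-C1 at the transition state, with a synchronicity of 0.51 at the transition state. On average the two forming and breaking bonds stand at 47% of their change in bond order at the transition state. The blind forecast that the transition state would be central holds: this is a central transition state.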